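Read the drawing before trusting anything else: `[CH:2]#[N+:3][NH-:7].C[C:1](c1c(F)c(F)c(F)c(F)c1F)=[O:4]>>C[C@@:1]1(c2c(F)c(F)c(F)c(F)c2F)[NH:7][N:3]=[CH:2][O:4]1`. C1 carries a methyl group and a phenyl ring with five fluorine atoms, and it is double-bonded to O4. C2 bears one hydrogen and is drawn with a triple bond to N3, which has the formal positive charge. N7 carries one hydrogen and the formal negative charge. As drawn, from left to right, this step is a 1,3-dipolar cycloaddition of a nitrile imine to a carbonyl group. Partner A is `[CH:2]#[N+:3][NH-:7]`, which bears C2, N3 and N7, and partner B is `C[C:1](=[O:4])c1c(F)c(F)c(F)c(F)c1F`, which bears C1 and O4.

The product is a ring of five atoms: C1, N7, N3, C2 and O4. Two bonds form, C2-O4 and N7-C1. O4-C1 drops to a single bond, and C2-N3 is drawn triple on the left and double on the right. The drawing settles nothing about the path, and a sceptic wants each point shown separately.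

Is there an intermediate between the two drawings? Along the path the bonds change in one stage. The one saddle point has a single imaginary frequency of 420i cm-1. How long are the new bonds there? The optimised structure shows lengths of 2.02 Å for C2-O4 and 2.19 Å for N7-C1 at the transition state. For comparison, the end of the path has C2-O4 measuring 1.36 Å at the product end of the path and N7-C1 measuring 1.48 Å.

Lengths alone leave the progress of each bond open, so a second measure is needed. By bond order is meant the Wiberg bond order in the IAO basis, by charge the IAO charge, at B3LYP-D3(BJ)/def2-SVP. On average the two forming bonds stand at 29% of their change in bond order at the transition state. Which of the two new bonds has come further? At the transition state, N7-C1 and C2-O4 are about equally far along. And the bonds already present in the partners? The saddle point has a C2-N3 bond order of 2.17 at the transition state, an O4-C1 bond order of 1.54 and an N3-N7 bond order of 1.38. Where on the path does this structure lie? This is an early transition state.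

Which partner gives electrons? Partner A has given up 0.14 e of charge at the transition state, and partner B has taken up 0.14 e of charge at the transition state.

Energies come next, and they need a stated convention. The setting, unless another is named: electronic energy, ωB97M-V/def2-TZVP//B3LYP-D3(BJ)/def2-SVP, the gas phase, with a barrier measured from the separated molecules. Do the frontier orbitals point the same way as the charge? The gap from the HOMO of partner A to the LUMO of partner B at B3LYP-D3(BJ)/def2-SVP, 4.3 eV, is smaller than the gap from the HOMO of partner B to the LUMO of partner A at B3LYP-D3(BJ)/def2-SVP, 6.8 eV. What does it cost to bend each partner into shape? The electronic distortion energy of partner B at B3LYP-D3(BJ)/def2-SVP in the gas phase, 6.4 kcal/mol, is smaller than that of partner A, 18.3 kcal/mol. Set against this cost is an electronic interaction energy of -20.3 kcal/mol between the two distorted partners at the transition state at B3LYP-D3(BJ)/def2-SVP in the gas phase.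

How high is the barrier, then? The calculation gives a 6.6 kcal/mol barrier in electronic energy above the separated molecules at ωB97M-V/def2-TZVP//B3LYP-D3(BJ)/def2-SVP in the gas phase. Where does the step end? Its balance is a reaction energy of -54.1 kcal/mol in electronic energy between the separate, relaxed molecules of the two sides at ωB97M-V/def2-TZVP//B3LYP-D3(BJ)/def2-SVP in the gas phase.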